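Which groups sit at the reacting atoms? The step as drawn is `CC(C)O[CH2:3][CH2:1][S@@:5](C)=[O:9]>>CC(C)O[CH:3]=[CH2:1].C[S:5][OH:9]`. The step drawn here, read from left to right, is a sulfoxide syn elimination.

What does the reactant carry along its chain? C3 bears the oxygen of the isopropoxy group, H3 and one further hydrogen. C1, a methylene carbon, is joined to C3 and to S5. S5 carries a methyl group and O9, drawn with a sulfur-oxygen double bond, and it is a stereocentre as drawn.

Which bonds change? H3 passes from C3 to O9: H3-C3 breaks and H3-O9 forms. C1-S5 breaks, C3-C1 rises to a double bond, and S5-O9 drops to a single bond.

What comes out? The products are two molecules: isopropyl vinyl ether, `[CH2:1]=[CH:3]OC(C)C`, with C3 and C1 as its vinyl carbons, and methanesulfenic acid, `C[S:5][OH:9]`, in which S5 holds the methyl group and O9, and O9 holds the former H3.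

Barriers are heights above the reactant at its lowest located minimum; the barriers told here are electronic energies, all at B3LYP-D3(BJ)/def2-SVP; every structure stays as optimised in the gas phase; a solvent model changes the energy alone. For this step the calculation gives a barrier of 29.8 kcal/mol in a conductor-like polarizable continuum model of acetonitrile and of 29.2 kcal/mol in the SMD (solvation model based on density) continuum model of acetonitrile: the change of model shifts the barrier by -0.6 kcal/mol. Across the 96 steps counted in this class, the median of the shifts is -0.8 kcal/mol, and -1.0 kcal/mol to -0.4 kcal/mol is the span of eight in ten; this step is one of the counted; it lies within that span. When a further step of the class is taken up, to get the barrier in the SMD model of acetonitrile, take 0.8 kcal/mol off the one in the conductor-like model of acetonitrile, the margin being 0.4 kcal/mol, the span's greatest distance from the median; what the margin covers is the shift's spread among the counted steps, not a model's error. Taking this step as the case, 29.8 kcal/mol less 0.8 kcal/mol is 29.0 kcal/mol; computed in the SMD model of acetonitrile, the barrier is 29.2 kcal/mol, and that leaves 0.2 kcal/mol, inside the margin; without the 0.8 kcal/mol of the rule the gap is 0.6 kcal/mol. On the same geometries the more reliable ωB97M-V/def2-TZVP puts this step's gas-phase barrier 12.8 kcal/mol higher than B3LYP-D3(BJ)/def2-SVP does.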